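The 3-cyanophenyl member: `C[C:5](=O)[O:7]/[CH:6]=[N:3]/c1cccc(C#N)c1>>C[C:5](=O)[N:3](c1cccc(C#N)c1)[CH:6]=[O:7]`. The phenyl member: `C[C:5](=O)[O:7]/[CH:6]=[N:3]/c1ccccc1>>C[C:5](=O)[N:3](c1ccccc1)[CH:6]=[O:7]`. Taken from left to right as drawn, the one reaction is a Mumm rearrangement and so is the other.

The single change between the 3-cyanophenyl member and the phenyl member is one ring substituent: the 3-cyanophenyl member has a cyano group on the aryl ring where the phenyl member has a hydrogen atom. On the left-hand side of each reaction stands an open-chain molecule in which the acetyl carbon C5 is bonded to O7, O7 is bonded to C6, and C6, which bears a hydrogen atom, is double-bonded to N3. On the right-hand side stands a molecule in which N3 carries three carbon groups: the aryl ring, the acetyl group through C5, and the formyl group made up of C6 and O7. In both reactions the N3-C5 bond forms and the O7-C5 bond breaks. The C6-O7 bond rises to a double bond, and the C6-N3 bond drops to a single bond. On each side, the aryl group sits directly on N3, an atom whose bonds change. The cyano group stands further off, on the ring carbon two ring bonds away from the carbon bonded to N3.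

Reaction energies are ranked with their signs, the more negative being the lower, and not ranked at 1.0 kcal/mol or less apart; reactants and products keep their gas-phase structures, and the solvent model is applied to these in a single-point calculation; a reaction energy is, for both members, the difference between the reactant and the product, each at its lowest located minimum, left-hand side subtracted from right-hand side; what is compared throughout is the electronic reaction energy at B3LYP-D3(BJ)/def2-SVP. In the gas phase, -16.3 kcal/mol is computed as the reaction energy of the 3-cyanophenyl member, -17.5 kcal/mol as that of the phenyl member; the two differ by 1.2 kcal/mol, with the phenyl member the lower. The 3-cyanophenyl member's reaction energy in a conductor-like polarizable continuum model of acetonitrile amounts to -18.0 kcal/mol, the phenyl member's to -19.4 kcal/mol; the difference comes to 1.4 kcal/mol, and the lower value belongs to the phenyl member. The difference, the phenyl member's reaction energy less the 3-cyanophenyl member's, is itself a reaction energy: that of a formal exchange, the phenyl member's reaction run forwards and the 3-cyanophenyl member's run backwards. The step from the gas phase to the conductor-like model of acetonitrile changes the reaction energy of the 3-cyanophenyl member by -1.7 kcal/mol and that of the phenyl member by -1.9 kcal/mol; the difference between the two changes by 0.2 kcal/mol, from -1.2 kcal/mol to -1.4 kcal/mol. For this class the count runs over 136 pairs, which draw on 109 reactions: by size, reaction energies shift by 0.9 kcal/mol in the median and differences change by 0.7 kcal/mol; eight in ten differences change by no more than 1.2 kcal/mol; of 96 pairs with a lower member in the gas phase, that member is still the lower in the conductor-like model of acetonitrile in 92, the other one in none, and the call is too close in 4; that count includes this pair. Given a further pair from this class, no correction is applied: the difference in the gas phase is taken over in the conductor-like model of acetonitrile, and eight times out of ten that misses by 1.2 kcal/mol or less; of the 96 ranked pairs the ranking survives in 92; for a single reaction energy the median shift is 0.9 kcal/mol, above the difference's 0.7 kcal/mol yet under two times that; the 1.2 kcal/mol reflects how the differences scatter, not how accurate the continuum model is. Held against that rule, this pair's difference changes by 0.2 kcal/mol, within the rule's 1.2 kcal/mol; the ranking is the same both times: the phenyl member lies lower in the gas phase and in the conductor-like model of acetonitrile.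

How often such an estimate holds was counted on some computed cases of the class; for further cases it may hold less often.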